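`C[C@:2]1([N+](=O)[O-])[CH:5]=[CH:9][CH2:6]1>>C/[C:2]([N+](=O)[O-])=[CH:5]/[CH:9]=[CH2:6]`

`C[C@@:2]1(c2cccc([N+](=O)[O-])c2)[CH:5]=[CH:9][CH2:6]1>>C/[C:2](c1cccc([N+](=O)[O-])c1)=[CH:5]/[CH:9]=[CH2:6]`

The two reactions drawn here belong to one class: read from left to right, each is an electrocyclic ring opening of a cyclobutene.

The one change between the two structures is the group on C2: the nitro member carries a nitro group there, and the 3-nitrophenyl member carries a benzene ring that bears the nitro group. Each reactant is a cyclobutene, a four-membered carbon ring with one double bond. Going round the ring, C2 holds a methyl group and the varied group, C5 and C9 are the two alkene carbons, and C6 is the ring methylene, bonded back to C2. In both reactions the ring opens at C2-C6, the one bond that breaks, and no bond forms between atoms that were unbonded. C2-C5 rises to a double bond, C9-C6 rises to a double bond, and C5-C9 drops to a single bond. The varied group therefore sits on an atom that loses a bond. In the nitro member, the nitrogen is bonded directly to C2. In the 3-nitrophenyl member, a benzene carbon is bonded to C2, and the nitrogen sits four bonds from C2. Each product is an open-chain conjugated diene ending in a methylene at C6, with the methyl and the varied group on C2.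

All barriers here are electronic energies from one level, B3LYP-D3(BJ)/def2-SVP; one set of geometries, from the gas phase, serves both media; a barrier means, for both members, the height above the reactant at its lowest located minimum; gaps of 1.0 kcal/mol or less are left uncalled.

In the gas phase one finds a barrier of 35.4 kcal/mol for the nitro member and of 32.7 kcal/mol for the 3-nitrophenyl member, a gap of 2.7 kcal/mol with the 3-nitrophenyl member as the lower.

The barriers in a conductor-like polarizable continuum model of toluene are 34.8 kcal/mol for the nitro member and 32.5 kcal/mol for the 3-nitrophenyl member: the 3-nitrophenyl member has the lower barrier, by 2.3 kcal/mol.

The barriers move by -0.6 kcal/mol for the nitro member and by -0.2 kcal/mol for the 3-nitrophenyl member between the gas phase and the conductor-like model of toluene: the gap (the 3-nitrophenyl member's barrier less the nitro member's) goes from -2.7 kcal/mol to -2.3 kcal/mol and so moves by 0.4 kcal/mol.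

With 177 pairs of 120 reactions of this class counted, a gap moves by 0.1 kcal/mol in the median where a barrier moves by 0.1 kcal/mol (sizes alone), and by 0.2 kcal/mol or less in eight pairs of ten; where the gap is called in the gas phase, in 110 pairs, the order holds in the conductor-like model of toluene in 108, turns in none and is too close to call in 2; this pair is one of those counted.

As for a further pair of this class, the gap in the conductor-like model of toluene is usually found within 0.2 kcal/mol of the gap in the gas phase; a barrier by itself moves by 0.1 kcal/mol in the median, no further than a gap (0.1 kcal/mol); these numbers are on the change of medium alone, not on how true the continuum model is.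

This pair's gap moves by 0.4 kcal/mol, beyond the allowance of 0.2 kcal/mol; the order of the two holds, with the 3-nitrophenyl member the lower in the gas phase as in the conductor-like model of toluene.

How often such an estimate holds was counted on some computed cases of the class; for further cases it may hold less often.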